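Start with the groups in `C[C:1]1(C)O[C:9]1(N)[OH:3].[NH:5]=[CH2:8]>>C[C:1](C)(O[C:9](N)=[O:3])[CH2:8][NH2:5]`. C1 carries two methyl groups and the ring oxygen. C9 carries an amino group, the hydroxyl oxygen O3 with its hydrogen H3, and that same ring oxygen, and C1, C9 and the ring oxygen make up a three-membered ring. The partner is a methylene end, C8, double-bonded to N5.

Now read it the way you read any arrow scheme. Two bonds form, C1-C8 and N5-H3, and two break, C1-C9 and O3-H3. C9-O3 rises to a double bond and C8-N5 drops to a single bond. The hydrogen from the hydroxyl group ends up on nitrogen, the methylene carbon ends up on C1, and the ring oxygen stays bonded to both C1 and C9. At the saddle point the reacting atoms form a ring of six atoms: C1, C8, N5, H3, O3 and C9.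

That saddle point and the minima on both sides were optimised at B3LYP-D3(BJ)/def2-SVP in the gas phase, and every other level here is a single point on those geometries. How high is the barrier for this step? What does the dispersion term do to it? How far does the number differ from one level to the next?

What follows is electronic energy at B3LYP-D3(BJ)/def2-SVP in the gas phase wherever nothing else is named, with each barrier counted from the separated molecules. The calculation arrives at a barrier of 19.0 kcal/mol in electronic energy above the separated molecules at B3LYP-D3(BJ)/def2-SVP in the gas phase. With the dispersion term left off, the computed figure is a barrier of 25.4 kcal/mol in electronic energy above the separated molecules at B3LYP/def2-SVP//B3LYP-D3(BJ)/def2-SVP in the gas phase. At B3LYP-D3(BJ)/def2-SVP, in electronic energy, the D3(BJ) dispersion term lowers the barrier, counted from the separated molecules, by 6.4 kcal/mol.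

Two levels remain, and each differs from the first pair in both functional and basis set. The first of them has a barrier of 28.2 kcal/mol in electronic energy above the separated molecules at M06-2X/def2-TZVP//B3LYP-D3(BJ)/def2-SVP in the gas phase. Set against B3LYP-D3(BJ)/def2-SVP, M06-2X/def2-TZVP//B3LYP-D3(BJ)/def2-SVP raises the barrier, counted from the separated molecules, by 9.3 kcal/mol, both in electronic energy in the gas phase. The other one comes out with a barrier of 29.2 kcal/mol in electronic energy above the separated molecules at ωB97M-V/def2-TZVP//B3LYP-D3(BJ)/def2-SVP in the gas phase. Set against B3LYP-D3(BJ)/def2-SVP, ωB97M-V/def2-TZVP//B3LYP-D3(BJ)/def2-SVP raises the barrier, counted from the separated molecules, by 10.3 kcal/mol, both in electronic energy in the gas phase.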